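One position varies in this series: the carbon bonded to sulfur carries two identical groups, and the groups tried there are 4-chlorophenyl, propyl, methoxymethyl, 2-fluorophenyl, 2-chlorophenyl, isopropyl and 3-chlorophenyl. The seven members are named after these groups.

What do all seven share? Each starts with a sulfur atom that bears a positive formal charge and is joined to that carbon, to a hydrogen and to a silicon atom with a negative formal charge. For the 4-chlorophenyl member the reaction is drawn as `Clc1ccc(C(c2ccc(Cl)cc2)[S@H+:2][SiH2-:9])cc1>>Clc1ccc(C(c2ccc(Cl)cc2)[S:2][SiH3:9])cc1`.

Which bonds change in that drawing? H2 passes from S2 to Si9. The labels are alike in all seven members: Si9-H2 forms and S2-H2 breaks, in one step. Si9-S2 is drawn as a single bond on both sides. The two formal charges are gone in the product, and the silicon carries three hydrogens there.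

Where does the variation sit relative to those atoms? The groups are attached to the carbon next to S2, so none of them is bonded to S2, H2 or Si9. The change stands one atom away from the reacting centre in every member, and the reacting atoms themselves are the same throughout.

How do the members sort as drawn? Three have open chains. The propyl member, `CCCC(CCC)[SH+][SiH2-]`, has unbranched chains. The isopropyl member, `CC(C)C([SH+][SiH2-])C(C)C`, branches at the atom bonded to the central carbon. The methoxymethyl member, `COCC(COC)[SH+][SiH2-]`, has an oxygen atom in each chain. The other four carry a benzene ring with one halogen. In the 2-fluorophenyl member, `Fc1ccccc1C([SH+][SiH2-])c1ccccc1F`, and the 2-chlorophenyl member, `[SiH2-][SH+]C(c1ccccc1Cl)c1ccccc1Cl`, the halogen stands on the ring carbon next to the point of attachment. The 3-chlorophenyl member has its chlorine one ring carbon along from there, and the 4-chlorophenyl member has it opposite the point of attachment.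

How high is the climb for the hydrogen shift, and does it differ between these groups of members? Here the level is ωB97M-V/def2-TZVP//B3LYP-D3(BJ)/def2-SVP in the gas phase, energies are told in electronic energy and a barrier is measured from the reactant at its lowest located minimum, save where something else is named. Setting a ring member beside an unbranched chain, the barrier in electronic energy above the reactant at its lowest located minimum at ωB97M-V/def2-TZVP//B3LYP-D3(BJ)/def2-SVP in the gas phase for the propyl member, 19.2 kcal/mol, is higher than that for the 4-chlorophenyl member, 17.9 kcal/mol. Turning to the chains with oxygen in them, the highest barrier in electronic energy above the reactant at its lowest located minimum at ωB97M-V/def2-TZVP//B3LYP-D3(BJ)/def2-SVP in the gas phase in the series is 22.8 kcal/mol, for the methoxymethyl member. For the two rings with a halogen next to the point of attachment, the barrier in electronic energy above the reactant at its lowest located minimum at ωB97M-V/def2-TZVP//B3LYP-D3(BJ)/def2-SVP in the gas phase for the 2-chlorophenyl member, 17.7 kcal/mol, is lower than that for the 2-fluorophenyl member, 18.8 kcal/mol. The branched chain and the ring with its chlorine one carbon along make the remaining pair: the barrier in electronic energy above the reactant at its lowest located minimum at ωB97M-V/def2-TZVP//B3LYP-D3(BJ)/def2-SVP in the gas phase for the isopropyl member, 18.9 kcal/mol, and that for the 3-chlorophenyl member, 19.0 kcal/mol, are about the same. The seven barriers cover a range of 5.1 kcal/mol between the lowest and the highest value of the barrier in electronic energy above the reactant at its lowest located minimum at ωB97M-V/def2-TZVP//B3LYP-D3(BJ)/def2-SVP in the gas phase in the series.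

Does the reaction energy go along with these barriers? Each member loses its two formal charges in the same way, and the calculation has a value for each. On the ring side stands a reaction energy of -46.8 kcal/mol in electronic energy between the reactant and the product, each at its lowest located minimum at ωB97M-V/def2-TZVP//B3LYP-D3(BJ)/def2-SVP in the gas phase for the 4-chlorophenyl member. Beside it come a reaction energy of -45.9 kcal/mol in electronic energy between the reactant and the product, each at its lowest located minimum at ωB97M-V/def2-TZVP//B3LYP-D3(BJ)/def2-SVP in the gas phase for the 3-chlorophenyl member and a reaction energy of -45.9 kcal/mol in electronic energy between the reactant and the product, each at its lowest located minimum at ωB97M-V/def2-TZVP//B3LYP-D3(BJ)/def2-SVP in the gas phase for the 2-chlorophenyl member. With fluorine on the ring there is a reaction energy of -44.9 kcal/mol in electronic energy between the reactant and the product, each at its lowest located minimum at ωB97M-V/def2-TZVP//B3LYP-D3(BJ)/def2-SVP in the gas phase for the 2-fluorophenyl member. The plain and branched chains have a reaction energy of -44.5 kcal/mol in electronic energy between the reactant and the product, each at its lowest located minimum at ωB97M-V/def2-TZVP//B3LYP-D3(BJ)/def2-SVP in the gas phase for the propyl member and a reaction energy of -44.8 kcal/mol in electronic energy between the reactant and the product, each at its lowest located minimum at ωB97M-V/def2-TZVP//B3LYP-D3(BJ)/def2-SVP in the gas phase for the isopropyl member. The chains with oxygen arrive at a reaction energy of -44.9 kcal/mol in electronic energy between the reactant and the product, each at its lowest located minimum at ωB97M-V/def2-TZVP//B3LYP-D3(BJ)/def2-SVP in the gas phase for the methoxymethyl member. Across the series the barrier in electronic energy above the reactant at its lowest located minimum at ωB97M-V/def2-TZVP//B3LYP-D3(BJ)/def2-SVP in the gas phase shows no usable straight-line relation with the reaction energy in electronic energy between the reactant and the product, each at its lowest located minimum at ωB97M-V/def2-TZVP//B3LYP-D3(BJ)/def2-SVP in the gas phase.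

What, then, of the bonds at the saddle point? Bond orders are Wiberg bond orders in the IAO basis, at B3LYP-D3(BJ)/def2-SVP. Where on the path does the saddle point stand for these groups? The transition state is central in all seven members.

Does one of the two bonds to H2 run ahead of the other? Take a ring member and the two kinds of chain in turn. Si9-H2 has made 54% of its change in bond order at the transition state of the 4-chlorophenyl member, and S2-H2 has made 54% of its change in bond order. Si9-H2 and S2-H2 are about equally far along at the transition state of the 4-chlorophenyl member. For a plain chain, Si9-H2 has made 58% of its change in bond order at the transition state of the propyl member, and S2-H2 has made 57% of its change in bond order. In the chains with oxygen, Si9-H2 has made 59% of its change in bond order at the transition state of the methoxymethyl member, and S2-H2 has made 58% of its change in bond order. At the transition state of the methoxymethyl member, Si9-H2 and S2-H2 are about equally far along.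

How do the distances around the hydrogen in transit look in those three members? The optimised ring structure has Si9-H2 at 1.68 Å and S2-H2 at 1.59 Å at the transition state of the 4-chlorophenyl member. The propyl chains come with Si9-H2 at 1.65 Å and S2-H2 at 1.62 Å at the transition state of the propyl member. The chains that hold oxygen have Si9-H2 at 1.65 Å and S2-H2 at 1.64 Å at the transition state of the methoxymethyl member.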